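What the forecaster could see was a drawing and the list of bonds that change. It could see no energy, no distance and no bond order from the calculation. The drawing joins two molecules into one ring: `N#Cc1cccc([N:4]=[N+:7]=[N-:5])c1.C[C:3](CC#N)=[CH2:1]>>C[C@:3]1(CC#N)[N:4](c2cccc(C#N)c2)[N:7]=[N:5][CH2:1]1`.

As drawn, from left to right, this step is a 1,3-dipolar cycloaddition of an azide to an alkene.

Partner A is `N#Cc1cccc([N:4]=[N+:7]=[N-:5])c1`, which bears N4, N5 and N7, and partner B is `[CH2:1]=[C:3](C)CC#N`, which bears C1 and C3. N4 bears the aryl ring with its cyano group, and N5 is the terminal nitrogen of the chain. C3 bears a methyl group and a cyanomethyl group, while C1 is a methylene end. Two bonds form, N4-C3 and N5-C1, and the new ring holds five atoms: C3, N4, N7, N5 and C1.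

What shape should the saddle point have? The forecaster expected both forming bonds to be still long there. It reasoned that N5-C1 should be the shorter of the two, with the terminal nitrogen reaching for the unsubstituted C1, but it mistook that nitrogen for the nucleophilic end, which in an azide is the substituted nitrogen, N4. It thought that N4-C3 should stay the longer one, because N4 would, on that mistaken premise, have the weaker affinity and C3 would be the hindered end of the alkene.

Where on the path should that point lie? The forecaster concluded that a strongly exothermic ring closure would place the transition state early.

How high should the barrier be? The forecaster reasoned that the cyano group on the aryl ring would make the azide a bit more reactive toward this alkene. It judged that the cyanomethyl group would pull only weakly on the double bond. It also argued that the loss of translational and rotational freedom would add to the zero-point-corrected barrier, but apart from a little zero-point energy in the new vibrations this is mistaken: that loss is an entropy cost, which belongs to the free-energy barrier.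

Now the calculation, beginning with the shape of the path. The path has a single stage, and the optimised structure at its top carries a single imaginary frequency of 379i cm-1.

How long are the forming bonds there? Take the bond to the substituted carbon: the saddle point has an N4-C3 distance of 2.22 Å at the transition state. The forecast of 2.35 Å for N4-C3 is 0.13 Å longer than the calculated value and counts as a hit. At the methylene end of the ring the calculation finds an N5-C1 distance of 2.05 Å. The forecast of 2.15 Å for N5-C1 is 0.10 Å longer than the calculated value and counts as a hit. The closed ring ends up with an N4-C3 distance of 1.48 Å at the product end of the path and an N5-C1 distance of 1.47 Å.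

How far have the bonds come? Charges are IAO charges and bond orders are Wiberg bond orders in the IAO basis, at B3LYP-D3(BJ)/def2-SVP. The two new links show a bond order of 0.29 for N4-C3 at the transition state and a bond order of 0.42 for N5-C1. The bonds of the two partners stand at a bond order of 1.36 for N4-N7, a bond order of 1.49 for C3-C1 and a bond order of 2.09 for N7-N5. N4-C3 has covered 30% of the way to its product bond order, and N5-C1 has covered 42% of the way to its product bond order. On average the two forming bonds stand at 36% of their change in bond order. The blind forecast that the transition state would be early holds: this is an early transition state.

Which orbitals face each other across the gap? Partner A has the HOMO of partner A at -7.0 eV at B3LYP-D3(BJ)/def2-SVP and the LUMO of partner A at -2.0 eV at B3LYP-D3(BJ)/def2-SVP. Partner B has the HOMO of partner B at -7.4 eV at B3LYP-D3(BJ)/def2-SVP and the LUMO of partner B at -0.1 eV at B3LYP-D3(BJ)/def2-SVP. The gap from the HOMO of partner B to the LUMO of partner A at B3LYP-D3(BJ)/def2-SVP, 5.4 eV, is smaller than the gap from the HOMO of partner A to the LUMO of partner B at B3LYP-D3(BJ)/def2-SVP, 6.9 eV. Across the two molecules, partner B has given up 0.10 e of charge at the transition state, and partner A has taken up 0.10 e of charge at the transition state.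

What does it cost to bend the partners into this shape? The level is B3LYP-D3(BJ)/def2-TZVP//B3LYP-D3(BJ)/def2-SVP in the gas phase, the energies are given in electronic energy with zero-point energy and a barrier is counted from the separated molecules, unless something else is named. The electronic distortion energy of partner B at B3LYP-D3(BJ)/def2-SVP in the gas phase, 10.1 kcal/mol, is smaller than that of partner A, 23.8 kcal/mol. The 23.8 kcal/mol of electronic energy to distort partner A, the 10.1 kcal/mol of electronic energy to distort partner B and the electronic interaction energy of -22.1 kcal/mol between them add up to the barrier of 11.8 kcal/mol in electronic energy above the separated molecules at B3LYP-D3(BJ)/def2-SVP in the gas phase.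

How do the two ends of the path compare? Closing the ring comes with a -15.1 kcal/mol reaction energy in electronic energy with zero-point energy between the separate, relaxed molecules of the two sides at B3LYP-D3(BJ)/def2-TZVP//B3LYP-D3(BJ)/def2-SVP in the gas phase. In the calculation the climb to the saddle point comes to a barrier of 16.9 kcal/mol in electronic energy with zero-point energy above the separated molecules at B3LYP-D3(BJ)/def2-TZVP//B3LYP-D3(BJ)/def2-SVP in the gas phase. The blind forecast of 19.0 kcal/mol for the barrier in electronic energy with zero-point energy above the separated molecules at B3LYP-D3(BJ)/def2-TZVP//B3LYP-D3(BJ)/def2-SVP in the gas phase lies 2.1 kcal/mol over the calculated value. For steps of this kind the more reliable ωB97M-V/def2-TZVP puts the reaction energy about 10 kcal/mol lower than B3LYP-D3(BJ)/def2-TZVP does, which would make it about -25 kcal/mol with zero-point energy for this step.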